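Notes to self on one ring opening. The forecaster could see the two drawn structures, the bonds that change and what was asked; it saw nothing of the calculation itself.

The reactant is `C[C:1]1=[N:5][C:9](=O)[CH2:6]1`, a four-membered ring made of C1, N5, C9 and C6. C1 carries a methyl group and is drawn with a double bond to N5. C9 carries the carbonyl oxygen, and C6 is a methylene group. The product is `C[C:1]([N:5]=[C:9]=O)=[CH2:6]`, an open chain. Between the two drawings C6-C9 breaks. C1-N5 drops to a single bond. C1-C6 rises to a double bond, and N5-C9 rises to a double bond as well. Nothing new forms, so the whole step is one cleavage with three bonds changing their order around it.

The forecaster reasoned that this is a four-electron opening, the heteroatom relative of a cyclobutene opening. It thought that two things should cheapen it against the plain hydrocarbon ring. The forecaster argued that the carbonyl oxygen on C9 would take up electron density as the bond stretches, while positive character on C1 would be steadied by the methyl group and by N5. It also reasoned that the open isocyanate with its vinyl group should be much the more stable side. The forecaster concluded that the barrier should come out somewhat under that of the unsubstituted cyclobutene case. For the geometry it expected a breaking bond stretched clearly beyond a normal single bond, in a frame that would keep much of the ring's look. The forecaster judged that the transition state would be central.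

The saddle point and the energies are the RGD1 data set's: electronic energies at B3LYP-D3/TZVP in the gas phase, each side as the set optimised it. The set assigned the saddle point to this reaction with a trained classifier and reports no path followed from it at a DFT level. Bond orders (Wiberg, IAO basis) and IAO charges are ours, at B3LYP-D3(BJ)/def2-SVP on the set's geometries. The set lists the step the other way round, so the barrier at the set's level is counted from the set's energies of the saddle point and of the side told here as the reactant.

Geometry of the saddle point comes next in these notes. The reacting atoms form a ring of four atoms there, and the optimised structure has C6-C9 measuring 2.00 Å at the transition state. On that distance: the forecast of 2.10 Å for C6-C9 was 0.10 Å too long, which counts as a hit.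

Now the bond orders in that same picture. The breaking bond shows a bond order of 0.46 for C6-C9, and C6-C9 has made 54% of its change in bond order. The three bonds around it show a bond order of 1.32 for C1-C6, a bond order of 1.36 for C1-N5 and a bond order of 1.36 for N5-C9. The blind forecast that the transition state would be central holds: this is a central transition state.

Energies come at the close of these notes. For the step as a whole the calculation gives a reaction energy that comes to -20.9 kcal/mol. The way back has a reverse barrier above the product that comes to 43.6 kcal/mol. In the forward direction there is a barrier above the reactant that comes to 22.7 kcal/mol. As for the height of that climb, the blind forecast of 28.0 kcal/mol for the barrier was 5.3 kcal/mol too high.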